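How high is the barrier of this step, and which of the many quoted numbers deserves that name?

Look at what sits on the reacting atoms in `C1C[N+:5]([O-:7])=[CH:9]C1.CO[C:6](C)=[CH2:2]>>CO[C@@:6]1(C)[O:7][N:5]2CCC[C@@H:9]2[CH2:2]1`. C6 of the alkene carries a methoxy group and a methyl group, and C2 at its other end is a bare methylene end. In the other partner, O7 sits on N5, and N5 is joined by a double bond to C9, a ring carbon bearing one hydrogen. That ring has five atoms. C9-C2 and O7-C6 form, so a new ring of O7, N5, C9, C2 and C6 closes, while C2-C6 and C9-N5 each drop to a single bond. The step drawn here, read from left to right, is a 1,3-dipolar cycloaddition of a nitrone to an alkene.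

A blind forecaster reasoned that an electron-rich alkene and a nitrone should be a well-matched pair. It reasoned that the ring should lock the nitrone in its reactive geometry. The substituted alkene carbon should add slightly to the barrier. It expected a barrier below that of a simple unactivated alkene. Trading two pi bonds for two sigma bonds should make the reaction run downhill.

Now we need a convention. The setting, unless another is named: electronic energy, ωB97M-V/def2-TZVP//B3LYP-D3(BJ)/def2-SVP, the gas phase, with a barrier measured from the separated molecules. Counted this way, the step has a barrier that comes to 14.3 kcal/mol above the separated molecules, in electronic energy at ωB97M-V/def2-TZVP//B3LYP-D3(BJ)/def2-SVP in the gas phase. The blind forecast of 11.5 kcal/mol for the barrier in electronic energy above the separated molecules at ωB97M-V/def2-TZVP//B3LYP-D3(BJ)/def2-SVP in the gas phase came out 2.8 kcal/mol too low.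

Let us walk through the kinds of energy, one at a time. Zero-point energy comes next, with a barrier that comes to 15.6 kcal/mol above the separated molecules, in electronic energy with zero-point energy at ωB97M-V/def2-TZVP//B3LYP-D3(BJ)/def2-SVP in the gas phase. Enthalpy then gives a barrier that comes to 15.0 kcal/mol above the separated molecules, in enthalpy at ωB97M-V/def2-TZVP//B3LYP-D3(BJ)/def2-SVP in the gas phase. Free energy brings a barrier that comes to 28.6 kcal/mol above the separated molecules, in free energy (harmonic, 1 atm) at ωB97M-V/def2-TZVP//B3LYP-D3(BJ)/def2-SVP in the gas phase. The treatment of low modes after Grimme gives each vibration an entropy between that of a harmonic oscillator and that of a free rotor, the softer the vibration the closer to the rotor, and it keeps zero-point energy and enthalpy harmonic. That treatment brings a barrier that comes to 29.0 kcal/mol above the separated molecules, in free energy (low modes after Grimme, 1 atm) at ωB97M-V/def2-TZVP//B3LYP-D3(BJ)/def2-SVP in the gas phase. The standard state is the remaining choice, and here we find a barrier that comes to 26.7 kcal/mol above the separated molecules, in free energy (harmonic, 1 M) at ωB97M-V/def2-TZVP//B3LYP-D3(BJ)/def2-SVP in the gas phase. With both choices made, the step has a barrier that comes to 27.1 kcal/mol above the separated molecules, in free energy (low modes after Grimme, 1 M) at ωB97M-V/def2-TZVP//B3LYP-D3(BJ)/def2-SVP in the gas phase.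

Where else can the count begin? The step also has a barrier that comes to 18.8 kcal/mol above the complex of the two partners, in electronic energy at ωB97M-V/def2-TZVP//B3LYP-D3(BJ)/def2-SVP in the gas phase. The same start gives a barrier that comes to 21.0 kcal/mol above the complex of the two partners, in free energy (harmonic, 1 atm) at ωB97M-V/def2-TZVP//B3LYP-D3(BJ)/def2-SVP in the gas phase. Counted from the complex of the two partners the barrier in electronic energy at B3LYP-D3(BJ)/def2-SVP in the gas phase is 7.7 kcal/mol higher than counted from the separated molecules. Keep basis-set superposition in mind: with a double-zeta basis, partners that sit close use each other's basis functions, so the complex and the saddle point both come out a few kcal/mol too low relative to the separated molecules.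

Where does the step lead? The two sides show a -36.1 kcal/mol reaction energy between the separate, relaxed molecules of the two sides, in electronic energy at ωB97M-V/def2-TZVP//B3LYP-D3(BJ)/def2-SVP in the gas phase. The blind forecast of -31.0 kcal/mol for the reaction energy in electronic energy between the separate, relaxed molecules of the two sides at ωB97M-V/def2-TZVP//B3LYP-D3(BJ)/def2-SVP in the gas phase came out 5.1 kcal/mol too high. The path has a -30.4 kcal/mol reaction energy between the minima at the two ends of the path, in electronic energy at ωB97M-V/def2-TZVP//B3LYP-D3(BJ)/def2-SVP in the gas phase. The same path also has a -22.6 kcal/mol reaction energy between the minima at the two ends of the path, in electronic energy at B3LYP-D3(BJ)/def2-SVP in the gas phase.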